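`Clc1ccc[n:4]c1.C[C@:6]1(C(F)(F)F)[O:5][O:1]1`

In the pyridine, N4 is a ring nitrogen with two ring carbons as neighbours, and one of these is bonded to the carbon that bears the chlorine. In the other molecule, C6 carries a methyl group and a trifluoromethyl group and closes a three-membered ring with O5 and O1. The reaction as drawn is `Clc1ccc[n:4]c1.C[C@:6]1(C(F)(F)F)[O:5][O:1]1>>Clc1ccc[n+:4]([O-:5])c1.C[C:6](C(F)(F)F)=[O:1]`. The step drawn here, read from left to right, is an oxidation of a pyridine at nitrogen to its N-oxide by a dioxirane. The N4-O5 bond forms, the O5-O1 bond breaks and the O5-C6 bond breaks, while O1-C6 rises to a double bond. N4 ends with a formal positive charge and O5 with a formal negative charge, and C6 and O1 leave as the carbonyl group of a ketone.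

The saddle point of this step and the minima on both sides were optimised at B3LYP-D3(BJ)/def2-SVP in the gas phase; every other level here is a single point on those geometries. What does going to another level do to the barrier of this step, and in which direction? How high does the barrier stand at each level? What becomes of the reaction energy? Unless the sentence names something else, read every energy as electronic energy at B3LYP-D3(BJ)/def2-SVP in the gas phase and every barrier as measured from the separated molecules.

Taking the basis set first, set against B3LYP-D3(BJ)/def2-SVP, B3LYP-D3(BJ)/def2-TZVP//B3LYP-D3(BJ)/def2-SVP raises the barrier, counted from the separated molecules, by 1.9 kcal/mol; both barriers are in electronic energy in the gas phase. With the basis set kept and the dispersion term left out, set against B3LYP-D3(BJ)/def2-SVP, B3LYP/def2-SVP//B3LYP-D3(BJ)/def2-SVP raises the barrier, counted from the separated molecules, by 5.6 kcal/mol; both barriers are in electronic energy in the gas phase. For the other basis set on that functional, set against B3LYP-D3(BJ)/def2-SVP, B3LYP/6-31G(d)//B3LYP-D3(BJ)/def2-SVP raises the barrier, counted from the separated molecules, by 6.2 kcal/mol (this shift includes the effect of dropping the dispersion correction); both barriers are in electronic energy in the gas phase. For the other functional, set against B3LYP-D3(BJ)/def2-SVP, ωB97X-D/def2-SVP//B3LYP-D3(BJ)/def2-SVP raises the barrier, counted from the separated molecules, by 8.9 kcal/mol; both barriers are in electronic energy in the gas phase.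

Now the barriers themselves, in the same order of levels. The geometry's own level has a barrier of 3.4 kcal/mol in electronic energy above the separated molecules at B3LYP-D3(BJ)/def2-SVP in the gas phase. The change of basis set brings a barrier of 5.3 kcal/mol in electronic energy above the separated molecules at B3LYP-D3(BJ)/def2-TZVP//B3LYP-D3(BJ)/def2-SVP in the gas phase. With the dispersion term left out, the entry is a barrier of 9.0 kcal/mol in electronic energy above the separated molecules at B3LYP/def2-SVP//B3LYP-D3(BJ)/def2-SVP in the gas phase. The other basis set on that functional has a barrier of 9.6 kcal/mol in electronic energy above the separated molecules at B3LYP/6-31G(d)//B3LYP-D3(BJ)/def2-SVP in the gas phase. The other functional closes the series with a barrier of 12.3 kcal/mol in electronic energy above the separated molecules at ωB97X-D/def2-SVP//B3LYP-D3(BJ)/def2-SVP in the gas phase.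

Now the two sides of the step, again in the same order of levels. The geometry's own level has a reaction energy that comes to -32.9 kcal/mol in electronic energy between the separate, relaxed molecules of the two sides at B3LYP-D3(BJ)/def2-SVP in the gas phase. The change of basis set brings a reaction energy that comes to -33.5 kcal/mol in electronic energy between the separate, relaxed molecules of the two sides at B3LYP-D3(BJ)/def2-TZVP//B3LYP-D3(BJ)/def2-SVP in the gas phase. With the dispersion term left out, the entry is a reaction energy that comes to -32.7 kcal/mol in electronic energy between the separate, relaxed molecules of the two sides at B3LYP/def2-SVP//B3LYP-D3(BJ)/def2-SVP in the gas phase. The other basis set on that functional has a reaction energy that comes to -28.5 kcal/mol in electronic energy between the separate, relaxed molecules of the two sides at B3LYP/6-31G(d)//B3LYP-D3(BJ)/def2-SVP in the gas phase. The other functional closes the series with a reaction energy that comes to -30.4 kcal/mol in electronic energy between the separate, relaxed molecules of the two sides at ωB97X-D/def2-SVP//B3LYP-D3(BJ)/def2-SVP in the gas phase.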